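A: The groups on the reacting atoms can be read off `Clc1ccc(/[CH:9]=[CH:3]/[CH2:6][O:7][C:4](C(Cl)(Cl)Cl)=[NH:1])cc1>>Clc1ccc([C@@H:9]([NH:1][C:4](C(Cl)(Cl)Cl)=[O:7])[CH:3]=[CH2:6])cc1`. C4 bears a trichloromethyl group and is bonded to N1 and O7. C9 bears a para-chlorophenyl ring, C3 is a bare alkene carbon, and C6 is a methylene end bonded to O7.

B: Which bonds have to change?

A: N1-C9 forms and O7-C6 breaks. C4-O7 rises to a double bond and N1-C4 drops to a single bond. C6-C3 rises to a double bond and C3-C9 drops to a single bond. At the saddle point the reacting atoms form a ring of six atoms, in a chair. As drawn, from left to right, this step is a [3,3]-sigmatropic rearrangement of an allylic imidate to an amide (the Overman type).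

B: What should one expect from those groups, before any energy?

A: The forecaster reasoned that the trichloromethyl group would polarize the imidate and lower the barrier. It thought the aryl ring would stabilize positive character developing on C9. Both were expected to leave the barrier somewhat below that of a plain allyl imidate.

B: And the energy of the whole step?

A: The forecaster judged the step clearly downhill on the strength of the new amide. It expected the lost conjugation of the aryl ring with the alkene to offset part of that gain. It also expected the terminal vinyl group to cost a little.

B: How high is the climb, then?

A: The level is ωB97M-V/def2-TZVP//B3LYP-D3(BJ)/def2-SVP in the gas phase and the energies are given in electronic energy, unless something else is named; a barrier is counted from the reactant at its lowest located minimum. The calculation gives a barrier in electronic energy above the reactant at its lowest located minimum at ωB97M-V/def2-TZVP//B3LYP-D3(BJ)/def2-SVP in the gas phase that comes to 35.0 kcal/mol. The blind forecast of 27.0 kcal/mol for the barrier in electronic energy above the reactant at its lowest located minimum at ωB97M-V/def2-TZVP//B3LYP-D3(BJ)/def2-SVP in the gas phase was 8.0 kcal/mol too low.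

B: Go through the other kinds of energy.

A: With zero-point energy included, the step shows a barrier in electronic energy with zero-point energy above the reactant at its lowest located minimum at ωB97M-V/def2-TZVP//B3LYP-D3(BJ)/def2-SVP in the gas phase that comes to 33.5 kcal/mol. Next comes a barrier in enthalpy above the reactant at its lowest located minimum at ωB97M-V/def2-TZVP//B3LYP-D3(BJ)/def2-SVP in the gas phase that comes to 33.2 kcal/mol. The saddle point then stands at a barrier in free energy (harmonic, 1 atm) above the reactant at its lowest located minimum at ωB97M-V/def2-TZVP//B3LYP-D3(BJ)/def2-SVP in the gas phase that comes to 35.3 kcal/mol.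

B: And the low modes?

A: Their treatment brings a barrier in free energy (low modes after Grimme, 1 atm) above the reactant at its lowest located minimum at ωB97M-V/def2-TZVP//B3LYP-D3(BJ)/def2-SVP in the gas phase that comes to 34.6 kcal/mol.

B: What does the standard state change?

A: A standard state is the reference to which a free energy is referred: for a dissolved species a fixed molar concentration, for a gas a fixed pressure. The change of standard state brings a barrier in free energy (harmonic, 1 M) above the reactant at its lowest located minimum at ωB97M-V/def2-TZVP//B3LYP-D3(BJ)/def2-SVP in the gas phase that comes to 35.3 kcal/mol. With the low modes treated, the same change brings a barrier in free energy (low modes after Grimme, 1 M) above the reactant at its lowest located minimum at ωB97M-V/def2-TZVP//B3LYP-D3(BJ)/def2-SVP in the gas phase that comes to 34.6 kcal/mol.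

B: Now keep the geometries and vary the level.

A: The barrier in electronic energy above the reactant at its lowest located minimum in the gas phase, always with the saddle point and the minima on both sides as optimised at B3LYP-D3(BJ)/def2-SVP, comes to 29.3 kcal/mol at B3LYP-D3(BJ)/def2-SVP, 32.5 kcal/mol at B3LYP/6-31G(d), 38.2 kcal/mol at M06-2X/6-31G(d), 37.9 kcal/mol at M06-2X/def2-TZVP and 35.0 kcal/mol at ωB97M-V/def2-TZVP.

B: And each against the geometry's own level?

A: For the first, in electronic energy in the gas phase, the change from B3LYP-D3(BJ)/def2-SVP to B3LYP/6-31G(d)//B3LYP-D3(BJ)/def2-SVP raises the barrier, counted from the reactant at its lowest located minimum, by 3.2 kcal/mol. For the second, in electronic energy in the gas phase, the change from B3LYP-D3(BJ)/def2-SVP to M06-2X/6-31G(d)//B3LYP-D3(BJ)/def2-SVP raises the barrier, counted from the reactant at its lowest located minimum, by 8.9 kcal/mol. For the third, in electronic energy in the gas phase, the change from B3LYP-D3(BJ)/def2-SVP to M06-2X/def2-TZVP//B3LYP-D3(BJ)/def2-SVP raises the barrier, counted from the reactant at its lowest located minimum, by 8.6 kcal/mol.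

B: Where does the step lead?

A: The path has a -12.8 kcal/mol reaction energy in electronic energy between the minima at the two ends of the path at ωB97M-V/def2-TZVP//B3LYP-D3(BJ)/def2-SVP in the gas phase. It also has a -13.0 kcal/mol reaction energy in electronic energy between the minima at the two ends of the path at B3LYP-D3(BJ)/def2-SVP in the gas phase. The step shows a -14.6 kcal/mol reaction energy in electronic energy between the separate, relaxed molecules of the two sides at ωB97M-V/def2-TZVP//B3LYP-D3(BJ)/def2-SVP in the gas phase. The blind forecast of -14.0 kcal/mol for the reaction energy in electronic energy between the separate, relaxed molecules of the two sides at ωB97M-V/def2-TZVP//B3LYP-D3(BJ)/def2-SVP in the gas phase was 0.6 kcal/mol too high, which counts as a hit.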